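Bonds to make and break in `C[C:8]#[N+:9][N-:6][C:1](c1ccc(Br)cc1)=[CH2:7]>>C[C:8]1=[N:9][N:6]=[C:1](c2ccc(Br)cc2)[CH2:7]1`: C8-C7 has to be made, no bond breaks outright, and the rest is a change of order in bonds that stay in place.

The step drawn here, read from left to right, is a 1,5-electrocyclisation of an N-vinyl nitrile imine.

Start with the reactant. It is an open chain of five heavy atoms, in the order C8, N9, N6, C1, C7, with a substituent at each of the two carbons C8 and C1. C8 carries a methyl group and is triply bonded to N9. N9 bears the formal plus charge, and its neighbour N6 bears the formal minus charge. N6 is singly bonded to C1. C1 carries a para-bromophenyl group and is doubly bonded to C7. C7 is a terminal methylene end, with two hydrogens and nothing else on it. The two ends of the chain are therefore C8 and C7, and these are the two atoms that the new bond joins.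

Now the changes, bond by bond. C8-C7 forms and closes the chain. C8-N9 goes from a triple to a double bond. N6-C1 rises to a double bond. C1-C7 drops to a single bond. The link between N6 and N9 is drawn as a single line on both sides. No hydrogen changes atom, and the methyl and para-bromophenyl groups stay on their carbons.

New in the product: a neutral five-membered ring with no formal charges left, in which C7 is a methylene bonded to both C1 and C8.

Geometries from B3LYP-D3(BJ)/def2-SVP; on them electronic energies in the gas phase, barriers from the reactant at its lowest located minimum.

This step's barrier is 18.1 kcal/mol at M06-2X/def2-TZVP and 14.1 kcal/mol at ωB97M-V/def2-TZVP: it moves by -4.0 kcal/mol.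

For that change the class's median is -4.1 kcal/mol over 100 steps computed alike; eight of ten lie between -5.1 kcal/mol and -3.7 kcal/mol; this step lies inside that span.

What to allow for on a next step of this class computed alike: 1.0 kcal/mol around the barrier at M06-2X/def2-TZVP with the class's median added, as in eight of ten or more of these steps.

For this step the sum is 14.0 kcal/mol and the barrier at ωB97M-V/def2-TZVP 14.1 kcal/mol: 0.1 kcal/mol apart, within the allowance; with nothing added the two barriers lie 4.0 kcal/mol apart; this step is itself among the 100 steps counted.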